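From `[cH:11]1[cH:8][n:2][n:4][cH:6][n:7]1.CN(C)/[CH:5]=[CH:3]/C=O>>CN(C)[C@H:5]1[C@H:6]2[N:4]=[N:2][C@H:8]([CH:11]=[N:7]2)[C@@H:3]1C=O` the bonds that have to be made can be named: C8-C3 and C6-C5; no bond has to be broken. The step drawn here, read from left to right, is a Diels-Alder reaction of an azine with an alkene. The azine, `[cH:11]1[cH:8][n:2][n:4][cH:6][n:7]1`, is a six-membered ring of three carbons and three nitrogens that runs C11, C8, N2, N4, C6, N7 and back to C11. C6 stands between N4 and N7, C8 between N2 and C11, and each of the two carries one hydrogen. The alkene, `CN(C)/[CH:5]=[CH:3]/C=O`, has the double bond C3-C5, with a dimethylamino group and a hydrogen on C5 and a formyl group and a hydrogen on C3, the two groups trans across that bond. The formyl-bearing carbon C3 is the partner of C8, and the amino-bearing carbon C5 is the partner of C6. The product side holds one molecule, `CN(C)[C@H:5]1[C@@H:6]2[N:7]=[CH:11][C@@H:8]([N:2]=[N:4]2)[C@@H:3]1C=O`, a bicycle with C6 and C8 as its bridgeheads and three bridges of two atoms each: N4 and N2, N7 and C11, C5 and C3. In it, C3-C5 drops to a single bond, N2-N4 and C11-N7 are drawn as double bonds, and C8-N2, N4-C6, C11-C8 and C6-N7 are drawn as single bonds. C3, C5, C6 and C8 are stereocentres in the drawing, each with its hydrogen. All energies are electronic energies in the gas phase; a reaction energy is the difference between the separate, relaxed molecules of the two sides; the geometries come from B3LYP-D3(BJ)/def2-SVP and stay the same at both levels. From B3LYP-D3(BJ)/def2-SVP to B3LYP-D3(BJ)/def2-TZVP this step's reaction energy goes from 1.8 kcal/mol to 6.9 kcal/mol; the shift is +5.1 kcal/mol. Over 586 counted steps of this class, the shift has its median at +6.0 kcal/mol; +5.1 kcal/mol to +7.5 kcal/mol holds eight of ten; this step, one of those counted, lies at the lower end of that span. As to a further step of the class, the reaction energy at B3LYP-D3(BJ)/def2-TZVP is estimated as the one at B3LYP-D3(BJ)/def2-SVP plus 6.0 kcal/mol; 1.5 kcal/mol is the margin, that span's farthest reach from its median; such a margin covers the move from one level to the other and says nothing of the error left at the second. This step by the rule: 1.8 kcal/mol plus 6.0 kcal/mol comes to 7.8 kcal/mol; at B3LYP-D3(BJ)/def2-TZVP the calculation gives 6.9 kcal/mol, a gap of 0.9 kcal/mol, inside the margin. For steps of this kind the more reliable ωB97M-V/def2-TZVP puts the reaction energy about 10 kcal/mol lower than B3LYP-D3(BJ)/def2-TZVP does, which would make it about -3 kcal/mol for this step. In electronic energy the step is therefore downhill, not uphill.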